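`N#Cc1ccc(/[CH:2]=[CH:4]/[CH2:6][S:1][C:9]#[N:8])cc1`

The ring in these notes is the ring of the reacting atoms at the saddle point: six atoms, S1, C9, N8, C2, C4 and C6. The step as drawn is `N#Cc1ccc(/[CH:2]=[CH:4]/[CH2:6][S:1][C:9]#[N:8])cc1>>N#Cc1ccc([C@H:2]([N:8]=[C:9]=[S:1])[CH:4]=[CH2:6])cc1`. The step drawn here, read from left to right, is a [3,3]-sigmatropic rearrangement of an allylic cyanate or thiocyanate to an isocyanate or isothiocyanate.

Reading the two sides: on the left, S1 sits between C6 and C9, and C2 and C4 share the double bond of the chain. On the right, N8 is bonded to C2, and the aryl ring with its cyano group stays on C2. N8-C2 forms and S1-C6 breaks. C4-C2 drops to a single bond, C6-C4 rises to a double bond, and C9-S1 rises to a double bond. N8-C9 is drawn triple on the left and double on the right.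

The saddle point and the minima on both sides were optimised at B3LYP-D3(BJ)/def2-SVP, in gas phase. All other levels here are single points on those geometries. Open questions for later me: how high is the barrier at the geometry's own level, and how far does the number differ from level to level?

Barriers are counted from the reactant at its lowest located minimum; unless something else is named they are given in electronic energy, in the gas phase, at B3LYP-D3(BJ)/def2-SVP. The geometry's own level gives a barrier of 18.6 kcal/mol at B3LYP-D3(BJ)/def2-SVP in the gas phase, in electronic energy, above the reactant at its lowest located minimum. Beside that barrier stands a -6.1 kcal/mol reaction energy at B3LYP-D3(BJ)/def2-SVP in the gas phase, in electronic energy, between the reactant and the product, each at its lowest located minimum.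

Now one functional at a time, beginning with the dispersion term taken away and the basis set kept. That single point gives a barrier of 20.8 kcal/mol at B3LYP/def2-SVP//B3LYP-D3(BJ)/def2-SVP in the gas phase, in electronic energy, above the reactant at its lowest located minimum. For the whole step it has a -5.3 kcal/mol reaction energy at B3LYP/def2-SVP//B3LYP-D3(BJ)/def2-SVP in the gas phase, in electronic energy, between the reactant and the product, each at its lowest located minimum. At B3LYP-D3(BJ)/def2-SVP, in electronic energy, the D3(BJ) dispersion term lowers the barrier, counted from the reactant at its lowest located minimum, by 2.2 kcal/mol.

Next, the dispersion term stays and the basis set is swapped. The calculation now has a barrier of 18.1 kcal/mol at B3LYP-D3(BJ)/6-31G(d)//B3LYP-D3(BJ)/def2-SVP in the gas phase, in electronic energy, above the reactant at its lowest located minimum. The two ends of the step stand at a -3.5 kcal/mol reaction energy at B3LYP-D3(BJ)/6-31G(d)//B3LYP-D3(BJ)/def2-SVP in the gas phase, in electronic energy, between the reactant and the product, each at its lowest located minimum. In short form, going from B3LYP-D3(BJ)/def2-SVP to B3LYP-D3(BJ)/6-31G(d)//B3LYP-D3(BJ)/def2-SVP, in electronic energy in the gas phase, moves the barrier, counted from the reactant at its lowest located minimum, by 0.5 kcal/mol, which counts as about the same.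

Keeping that basis set, a different functional comes in, with a barrier of 26.0 kcal/mol at M06-2X/6-31G(d)//B3LYP-D3(BJ)/def2-SVP in the gas phase, in electronic energy, above the reactant at its lowest located minimum. Reactant and product are then separated by a -2.4 kcal/mol reaction energy at M06-2X/6-31G(d)//B3LYP-D3(BJ)/def2-SVP in the gas phase, in electronic energy, between the reactant and the product, each at its lowest located minimum. Against the geometry's own level, going from B3LYP-D3(BJ)/def2-SVP to M06-2X/6-31G(d)//B3LYP-D3(BJ)/def2-SVP, in electronic energy in the gas phase, raises the barrier, counted from the reactant at its lowest located minimum, by 7.4 kcal/mol.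

The remaining level brings its own functional and its own basis set, and its single point yields a barrier of 27.2 kcal/mol at ωB97X-D/def2-TZVP//B3LYP-D3(BJ)/def2-SVP in the gas phase, in electronic energy, above the reactant at its lowest located minimum. Its figure for the whole step is a -2.2 kcal/mol reaction energy at ωB97X-D/def2-TZVP//B3LYP-D3(BJ)/def2-SVP in the gas phase, in electronic energy, between the reactant and the product, each at its lowest located minimum. Set beside the geometry's own level, going from B3LYP-D3(BJ)/def2-SVP to ωB97X-D/def2-TZVP//B3LYP-D3(BJ)/def2-SVP, in electronic energy in the gas phase, raises the barrier, counted from the reactant at its lowest located minimum, by 8.6 kcal/mol.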